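On seeing the structures, the forecaster thought of a formyl carbon handed from one nitrogen to a vinyl carbon across a ring of four atoms. What has to be known before that thought can be weighed? To begin with, the drawn structures themselves. The reactant is `C=[CH:2][N:8](C)[NH:3][CH:9]=O`. The products are `[H]/[N:3]=[N:8]/C` and `C=[CH:2][CH:9]=O`. Set side by side, they show that C9-C2 forms, that N8-C2 breaks and that N3-C9 breaks. The four reacting atoms C2, N8, N3 and C9 make up the ring at the saddle point.

How high would such a barrier be? The forecaster reasoned that a ring of four atoms gives poor overlap for making the new carbon-carbon bond while two old bonds loosen. It reasoned that the oxygen lone pair of the formyl group could lend density to the forming bond, and that this would ease the shift somewhat. The forecaster argued that the two fragments, an azo compound and a conjugated enal, should help as well. The lone pair on the methylated nitrogen was expected to feed the new pi bond between the nitrogens and so to help the cleavage at C2. From these reasons the forecaster concluded that the barrier would be demanding without being extreme.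

How long would the breaking bonds be? The forecaster expected both to be stretched beyond their normal lengths without being broken. It reasoned that the amide-like N3-C9 bond would have to lengthen so that the acyl carbon could reach C2. The forecaster mistakenly pictured N8-C2 as a bond weakened by conjugation, which in fact strengthens such an enamine-type bond, and it expected N8-C2 to be the slightly shorter of the two. The forecaster judged that bond making and bond breaking would be roughly balanced, so the transition state should be central.

Whose numbers can answer these questions, and of what kind are they?

The saddle point and the energies are the RGD1 data set's: electronic energies at B3LYP-D3/TZVP in the gas phase, each side as the set optimised it, each molecule on its own. The set assigned the saddle point to this reaction with a trained classifier and reports no path followed from it at a DFT level. Bond orders (Wiberg, IAO basis) and IAO charges are ours, at B3LYP-D3(BJ)/def2-SVP on the set's geometries.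

What does the ring look like at the saddle point? The calculation gives C9-C2 at 1.74 Å and N8-C2 at 1.87 Å and N3-C9 at 1.68 Å at the transition state. Which of the two breaking bonds is the tighter there? On the lengths: N3-C9 at the transition state, 1.68 Å, is shorter than N8-C2, 1.87 Å. The forecast that N8-C2 would be the slightly shorter of the two does not hold. On the bond orders: the bond order of N3-C9 at the transition state, 0.65, is larger than that of N8-C2, 0.48. What of the new bond and of the bond between the nitrogens? The calculation gives a C9-C2 bond order of 0.64 at the transition state and an N8-N3 bond order of 1.19.

How far has each bond changed in this one picture? On the forming bond: C9-C2 has made 61% of its change in bond order. On the two breaking bonds: N8-C2 has made 56% of its change in bond order, and N3-C9 has made 46% of its change in bond order. On the average: the three forming and breaking bonds have made 55% of their change in bond order on average. The calculation also gives a synchronicity of 0.92 at the transition state.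

Where does the charge sit in the ring? The calculation finds C9 with a charge of 0.26 e at the transition state and N3 with a charge of -0.35 e. The other two ring atoms are C2 with a charge of -0.15 e and N8 with a charge of -0.05 e.

Only now the energies. How high is the climb? The calculation gives a barrier above the reactant that comes to 95.4 kcal/mol. What separates the two sides? The calculation gives a 31.4 kcal/mol reaction energy. And the way back? There the calculation gives a reverse barrier above the separate products that comes to 64.0 kcal/mol.

What became of each item of the forecast? On the position of the transition state: the blind forecast that the transition state would be central holds: this is a central transition state. On the bond from the vinyl carbon to nitrogen: the blind forecast of 1.85 Å for N8-C2 at the transition state is 0.02 Å shorter than the calculated value and counts as a hit. On the bond from the formyl carbon to nitrogen: the forecast of 1.90 Å for N3-C9 is 0.22 Å longer than the calculated value. On the height of the climb: the blind forecast of 45.0 kcal/mol for the barrier lies 50.4 kcal/mol under the calculated value.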